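Every bond and every ring stays in place on both sides of the step, and the start and the finish carry the same drawing. The step, each time, is the passage of two joined aromatic rings through one plane. In the examples below, a single aromatic ring meets a fused ring system at the turning bond, and an alkyl carbon bearing its own hydrogen hangs on the single ring. OrbMol v2 (a neural network potential) supplied energies and structures.

The opening structure is `N#CC1[C@@H:8](C(C(OCC)=O)=C(NC=1C)C)[c:7]1[c:5](-[c:1]2[c:3]3ccccc3cc[cH:2]2)[cH:4]cnc1`, case A. Its pyridine ring is joined to a naphthalene and also holds a dihydropyridine through that ring's saturated carbon; the dihydropyridine carries an ethyl ester, a nitrile and a pair of methyl groups. Around C5-C1 of case A, C7 bears a branched alkyl carbon, C4 bears a hydrogen, C3 belongs to a fused ring and C2 bears a hydrogen.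

The next structure is `c1c2[c:15](ccc1)[c:11]([cH:9]cc2)-[c:14]1[c:12](c[nH][cH:10]1)[C@H:16](c1c(Cl)cc(Cl)cc1)n1cncc1`, case B. A pyrrole ring takes the place of the pyridine and again meets a naphthalene, while a methine on the pyrrole carries an imidazole through nitrogen and a benzene ring with a pair of chlorine atoms. Next to the axis of case B, C10 bears a hydrogen, C12 bears a branched alkyl carbon, C9 bears a hydrogen and C15 belongs to a fused ring.

The last structure is `N[C@H](CNC(=O)c1[nH]c2[c:24](c1)[c:17](-[c:20]1[cH:22]ccc[c:18]1[CH:21](C)C)[cH:23]cc2)C(=O)O`, case C. A benzene ring with an isopropyl group meets the carbocyclic ring of an indole, and the indole's pyrrole ring carries a carboxamide whose nitrogen leads to an amino acid. Around C20-C17 of case C, C24 belongs to a fused ring, C23 bears a hydrogen, C18 bears a branched alkyl carbon and C22 bears a hydrogen.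

These molecules differ in more than the groups next to the axis. How do the barriers of these molecules rank? Each molecule can be read in the same order, first the pairing of ring edges, then the contact on the alkyl side.

At the top C7 of case A faces C2 and C4 faces C3, and the twist of one ring against the other of case A goes from about 65° at the outset to 3° at the top and to about 65° at the finish. On the edge where C7 of case A faces C2, the closest contact at the top is H8···H2 at 1.69 Å. Going through the plane brings C12 of case B past C9 and C10 past C15, and at the top the twist about C14-C11 of case B comes to 5°; it is about 65° at the outset and about 70° at the finish. Where C12 of case B passes C9, H16···H9 closes to 1.86 Å at the top. Going through the plane brings C18 of case C past C23 and C22 past C24, and at the top the angle between the two ring planes of case C comes to 1°; it is about 70° at the outset and about 75° at the finish. On the edge where C18 of case C faces C23, the closest contact at the top is H21···H23 at 1.72 Å.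

The scale is gas-phase electronic energy, from the first minimum. The turn requires a 13.1 kcal/mol barrier for case B and a climb of 18.9 kcal/mol to the saddle point for case C. The calculation then gives a climb of 24.3 kcal/mol to the saddle point for case A. Each barrier comes from one starting conformer only. The end of case B lies at 0.2 kcal/mol against the start, which counts as level. The potential imitates ωB97M-V/def2-TZVPD. The end minus the start of case C is 0.8 kcal/mol, too little to call one the lower. Each molecule has a single computed transition state here, and others may exist. The step of case A ends 2.3 kcal/mol above its start. The barriers rise in the order case B, case C, case A.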